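Which bonds have to be made and broken, and between which labelled atoms, in `C[C:8]1(C)[N:9]=[N:4][C:1](C)(C)[S:6]1>>C[C:8](C)=[S+:6][C-:1](C)C.[N:9]#[N:4]`? As drawn, from left to right, this step is a loss of dinitrogen from a 2,5-dihydro-1,3,4-thiadiazole to a reactive thiocarbonyl ylide, which goes on to a thiirane in the Barton-Kellogg olefination. You can read two breaks off the drawing: C8-N9 and N4-C1. And what is made? No pair of atoms that stands apart on the left is bonded on the right. What do you have on the left? One molecule, a five-membered ring running C8, N9, N4, C1, S6, with a double bond between N9 and N4. On the right you have two molecules. One is dinitrogen, with N9 and N4 joined by a triple bond. The other is an open chain of C8, S6 and C1. There C8-S6 rises to a double bond, S6 carries a formal positive charge and C1 a formal negative charge. And what sits at the reacting atoms? You find two methyl groups on C8 and two on C1. All energies are electronic energies in the gas phase; only the level of the energy changes: the geometries are those of B3LYP-D3(BJ)/def2-SVP; a reaction energy is the difference between the separate, relaxed molecules of the two sides. This step's reaction energy is 14.2 kcal/mol at B3LYP/def2-SVP and 19.5 kcal/mol at B3LYP-D3(BJ)/def2-SVP; that is a shift of +5.3 kcal/mol. Among the 31 steps counted for this class, the shift has its median at +5.2 kcal/mol; +3.3 kcal/mol to +6.1 kcal/mol holds eight of ten; this step, one of those counted, lies inside that span. With a further step of this class in hand, add 5.2 kcal/mol to the value at B3LYP/def2-SVP, and the result estimates its reaction energy at B3LYP-D3(BJ)/def2-SVP; the margin is 1.9 kcal/mol, as far as that span reaches from the median; it is the shift's spread that the margin measures: how near either level comes to the true value is another matter. This step by the rule: 14.2 kcal/mol plus 5.2 kcal/mol comes to 19.4 kcal/mol, against 19.5 kcal/mol at B3LYP-D3(BJ)/def2-SVP; 0.1 kcal/mol apart, inside the margin. For steps of this kind the more reliable ωB97M-V/def2-TZVP puts the reaction energy about 4 kcal/mol lower than B3LYP-D3(BJ)/def2-SVP does, which would make it about +16 kcal/mol for this step.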